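Study notes on one step, labels kept on the reacting atoms: `O=C/[CH:8]=[CH:7]/C(F)(F)F.FC(F)(F)[C:10](=[O:3])[O:1][OH:2]>>O=C[C@@H:8]1[C@@H:7](C(F)(F)F)[O:2]1.FC(F)(F)[C:10]([OH:3])=[O:1]`.

Seeing these structures, the forecaster reasoned that the double bond would be a poor nucleophile because it bears an aldehyde on C8 and a trifluoromethyl group on C7. That should lift the barrier above that of a simple alkyl-substituted alkene. Against this, the forecaster argued that the trifluoromethyl group on C10 would make O2 a better electrophile and that the departing acid would be a better leaving group. The forecaster concluded that one figure for the barrier should come from netting these two pulls out. For the transition state, the forecaster reasoned that an electron-poor alkene would push the forming carbon-oxygen bonds on, and that the whole arrangement would be central. The forecaster expected O2 to sit closer to C8 because that carbon should carry more of the available electron density, and it thought that C7-O2 would be the longer of the two. The proton should trail the oxygen transfer, and the forecaster pictured H2 as only beginning to leave O2, with O2-H2 stretched just past a normal hydroxyl distance.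

Back to the drawing, then on to the calculation. As drawn, from left to right, this step is an epoxidation of an alkene by a peracid (the Prilezhaev reaction). Partner A is `O=C/[CH:8]=[CH:7]/C(F)(F)F`, which bears C7 and C8, and partner B is `[O:3]=[C:10]([O:1][OH:2])C(F)(F)F`, which bears O1, O2, O3, H2 and C10. Keep the labels straight: C8 bears the aldehyde, C7 bears the trifluoromethyl group, O1 is bonded to C10, and O2 carries H2. Reading the right-hand side, C8-O2, C7-O2 and H2-O3 form, while O2-H2 and O2-O1 break. C8-C7 drops to a single bond, C10-O3 drops to a single bond, and O1-C10 rises to a double bond. The first product holds a three-membered ring of two carbons and one oxygen, with the aldehyde and the trifluoromethyl group still on it. The second product is the acid.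

The calculation locates a saddle point with a single imaginary frequency of 501i cm-1. How far from the two carbons does O2 stand there? The optimised structure has C7-O2 measuring 1.85 Å at the transition state. The forecast of 2.05 Å for C7-O2 is 0.20 Å longer than the calculated value. The other carbon comes in here too: C7-O2 at the transition state, 1.85 Å, is shorter than C8-O2, 2.24 Å. The forecast that O2 would sit closer to C8, with C7-O2 the longer bond, does not hold. For scale, the path ends with C7-O2 measuring 1.42 Å at the product end of the path and C8-O2 measuring 1.44 Å.

The peroxide bond is the one that gives way, and the path opens with O2-O1 measuring 1.43 Å at the reactant end of the path, then reaches O2-O1 measuring 1.81 Å at the transition state. On the hydroxyl side, the path opens with O2-H2 measuring 0.99 Å at the reactant end of the path, and the saddle point has O2-H2 measuring 1.02 Å at the transition state. The forecast of 1.04 Å for O2-H2 is 0.02 Å longer than the calculated value and counts as a hit. The receiving oxygen is still some way off: H2-O3 at the transition state, 1.65 Å, is longer than O2-H2, 1.02 Å.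

Now, how high is the step? Barriers are counted from the separated molecules; unless something else is named they are given in electronic energy, in the gas phase, at ωB97M-V/def2-TZVP//B3LYP-D3(BJ)/def2-SVP. Keeping the structures of the saddle point and of the minima on both sides as B3LYP-D3(BJ)/def2-SVP gave them, the barrier in electronic energy above the separated molecules in the gas phase is 14.1 kcal/mol at B3LYP-D3(BJ)/def2-SVP, 16.4 kcal/mol at B3LYP/6-31G(d), 27.1 kcal/mol at M06-2X/6-31G(d), 20.0 kcal/mol at PBE0-D3(BJ)/def2-TZVP and 27.1 kcal/mol at ωB97M-V/def2-TZVP. The blind forecast of 21.0 kcal/mol for the barrier in electronic energy above the separated molecules at ωB97M-V/def2-TZVP//B3LYP-D3(BJ)/def2-SVP in the gas phase lies 6.1 kcal/mol under the calculated value. Over the whole step the calculation arrives at a reaction energy of -50.2 kcal/mol in electronic energy between the separate, relaxed molecules of the two sides at ωB97M-V/def2-TZVP//B3LYP-D3(BJ)/def2-SVP in the gas phase. What about the medium? Going from the gas phase to a conductor-like polarizable continuum model of acetonitrile at B3LYP-D3(BJ)/def2-SVP, in electronic energy, moves the barrier, counted from the separated molecules, by 0.8 kcal/mol, which counts as about the same.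

What does the saddle point cost each partner? The electronic distortion energy of partner B at B3LYP-D3(BJ)/def2-SVP in the gas phase, 24.3 kcal/mol, is larger than that of partner A, 3.4 kcal/mol. Against that cost stands an electronic interaction energy of -13.7 kcal/mol between the two distorted partners at the transition state at B3LYP-D3(BJ)/def2-SVP in the gas phase. Frontier orbitals, for the record, include the HOMO of partner A at -7.7 eV at B3LYP-D3(BJ)/def2-SVP and the LUMO of partner B at -1.7 eV at B3LYP-D3(BJ)/def2-SVP. The gap from the HOMO of partner A to the LUMO of partner B at B3LYP-D3(BJ)/def2-SVP, 6.0 eV, and the gap from the HOMO of partner B to the LUMO of partner A at B3LYP-D3(BJ)/def2-SVP, 6.0 eV, are about the same.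

How far have the bonds come, and how much charge has crossed between the partners? By bond order is meant the Wiberg bond order in the IAO basis, by charge the IAO charge, at B3LYP-D3(BJ)/def2-SVP. On charge, partner A has given up 0.24 e of charge at the transition state, and partner B has taken up 0.24 e of charge at the transition state. The atom O1 goes from a charge of -0.13 e on O1 at the reactant end of the path to a charge of -0.29 e on O1 at the transition state.

At the saddle point O2 holds a bond order of 0.43 for C7-O2, a bond order of 0.24 for C8-O2 and a bond order of 0.52 for O2-O1. On the carbon side, C7-O2 has covered 46% of the way to its product bond order, and C8-O2 has covered 27% of the way to its product bond order. On the peroxide bond, O2-O1 has covered 46% of the way to its product bond order. O2-O1 and C7-O2 are about equally far along at the transition state. For the proton, O2-H2 has covered 12% of the way to its product bond order at the transition state, and H2-O3 has covered 13% of the way to its product bond order. Along the path H2-O3 and O2-H2 change together. Along the path the bonds change in one stage. Across the step, the several forming and breaking bonds have made 29% of their change in bond order on average at the transition state. The blind forecast that the transition state would be central does not hold: the transition state is early.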